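Take the drawing, `O=[S@@:1](C1OCCO1)[O:9][CH2:8][C:4]#[CH:3]>>O=[S@:1](C1OCCO1)([CH:3]=[C:4]=[CH2:8])=[O:9]`, and read off what sits on the reacting atoms. S1 carries a dioxolanyl group and a doubly bonded oxygen, and O9 ties it to C8. C8 is a methylene carbon with no further substituent. It is joined to C4, the inner carbon of a terminal alkyne that ends in C3.

Which bonds have to change? C3-S1 forms and C8-O9 breaks. In the drawn product C4-C8 rises to a double bond, O9-S1 rises to a double bond, and C3-C4 drops to a double bond. The step drawn here, read from left to right, is a [2,3] rearrangement of a propargyl sulfinate to an allenyl sulfone. At the transition state the reacting atoms form a ring of five atoms: S1, O9, C8, C4 and C3.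

What would you expect from these structures alone? The forecaster reasoned that the dioxolanyl group would make the sulfur a poorer nucleophile and raise the barrier. It reasoned that the unsubstituted C8 would poorly stabilise a developing positive charge. The forecaster argued that the strong pull toward the sulfone should keep the barrier in check. The forecaster pictured a dissociative transition state. It expected the carbon-oxygen bond to be stretched and the new contact to be long. It reasoned that the large sulfur would keep that contact only partly formed. The forecaster concluded that the breaking bond should be further along than the forming one.

So how long are the two bonds at the transition state? Your yardsticks are C8-O9 measuring 1.43 Å at the reactant end of the path and C3-S1 measuring 1.81 Å at the product end of the path. In the optimised structure the calculation finds C3-S1 at 1.91 Å and C8-O9 at 1.58 Å at the transition state. On the forming bond, the forecast of 2.45 Å for C3-S1 is 0.54 Å longer than the calculated value. The forecast of 2.00 Å for C8-O9 is 0.42 Å longer than the calculated value.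

By bond order is meant the Wiberg bond order in the IAO basis, by charge the IAO charge, at B3LYP-D3(BJ)/def2-SVP. How far has each bond come on that scale? The structure has a C3-S1 bond order of 0.65 at the transition state and a C8-O9 bond order of 0.72. C3-S1 has made 88% of its change in bond order, while C8-O9 has made 23% of its change in bond order. The blind forecast that C8-O9 would be further along than C3-S1 at the transition state does not hold: C3-S1 is further along than C8-O9 at the transition state. On average the two forming and breaking bonds stand at 56% of their change in bond order at the transition state, and the transition state is central.

What motion carries the molecule across? The structure has a single imaginary frequency of 123i cm-1, and C3-S1 makes up 65% of the stretching of the two forming and breaking bonds in the imaginary mode.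

How high is the climb? Unless something else is named, an energy here is a free energy (low modes after Grimme, 1 atm) at ωB97M-V/def2-TZVP on geometries from B3LYP-D3(BJ)/def2-SVP in the gas phase, and a barrier is counted from the minimum at the reactant end of the path. The calculation gives the step a barrier of 28.2 kcal/mol in free energy (low modes after Grimme, 1 atm) above the minimum at the reactant end of the path at ωB97M-V/def2-TZVP//B3LYP-D3(BJ)/def2-SVP in the gas phase. The blind forecast of 26.0 kcal/mol for the barrier in free energy (low modes after Grimme, 1 atm) above the minimum at the reactant end of the path at ωB97M-V/def2-TZVP//B3LYP-D3(BJ)/def2-SVP in the gas phase lies 2.2 kcal/mol under the calculated value.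

Where does the step end? The path finishes with a -13.9 kcal/mol reaction energy in free energy (low modes after Grimme, 1 atm) between the minima at the two ends of the path at ωB97M-V/def2-TZVP//B3LYP-D3(BJ)/def2-SVP in the gas phase.

And the surrounding medium? Going from the gas phase to the SMD (solvation model based on density) continuum model of acetonitrile at B3LYP-D3(BJ)/def2-SVP, in electronic energy, lowers the barrier, counted from the reactant at its lowest located minimum, by 4.3 kcal/mol.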